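`Fc1c[n:6][c:8]([N:9]=[N+:5]=[N-:1])s1>>Fc1c[n:6]2[n:1][n:5][n:9][c:8]2s1`

`FC(F)(F)c1c[n:6][c:8]([N:9]=[N+:5]=[N-:1])s1>>FC(F)(F)c1c[n:6]2[n:1][n:5][n:9][c:8]2s1`

Each of the two reactions drawn here, read from left to right, is an azide-tetrazole ring closure.

A single substituent separates the two structures: the fluoro member carries a fluorine atom on a ring carbon where the trifluoromethyl member carries a trifluoromethyl group. Each reactant is a thiazole, a five-membered ring of one sulfur, one nitrogen and three carbons, and each bears an azide group. In both members the ring nitrogen N6 is bonded to the ring carbon C8, and C8 holds the azide chain through N9, with N5 in the middle and N1 at the end. One new bond forms, N6-N1, between the ring nitrogen and the terminal azide nitrogen, and no bond breaks as drawn. In the same step C8-N6 and N9-N5 drop to single bonds and C8-N9 gains double-bond character. The changed group stands on the ring carbon bonded to sulfur. That carbon is no reacting atom and is next to none: a ring carbon bearing hydrogen lies between it and N6, and the sulfur lies between it and C8. Each product is a fused bicycle of two five-membered rings, a tetrazole and the thiazole. The bond shared by these rings is C8-N6, and the substituent stays on its ring carbon in both products.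

For either member a barrier is the height above the reactant at its lowest located minimum; gaps of 1.0 kcal/mol or less are left uncalled; one set of geometries, from B3LYP-D3(BJ)/def2-SVP, serves both kinds of energy, and the harmonic frequencies come from there too; every barrier below is computed at B3LYP-D3(BJ)/def2-SVP in the gas phase; for the free energies every molecule counts as an ideal gas at 1 atm and 298.15 K.

The fluoro member's barrier stands at 23.9 kcal/mol and the trifluoromethyl member's at 25.1 kcal/mol in electronic energy; between the two lies a gap of 1.2 kcal/mol, the fluoro member being the lower.

In free energy the calculation gives 24.4 kcal/mol for the fluoro member and 25.6 kcal/mol for the trifluoromethyl member; between the two lies a gap of 1.2 kcal/mol, the fluoro member being the lower.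

With the change of the kind of energy the fluoro member's barrier moves by +0.5 kcal/mol and the trifluoromethyl member's by +0.5 kcal/mol: taken as the trifluoromethyl member's barrier less the fluoro member's, the gap is +1.2 kcal/mol before the change and after, the same to the tenth.

Across 424 counted pairs of 368 reactions in this class, by size, the median move is 0.3 kcal/mol for a barrier and 0.1 kcal/mol for a gap, and eight gaps of ten move by 0.3 kcal/mol or less; 82 of the pairs have a gap that is called in electronic energy: in free energy the order is kept in 79 of these, turned round in none and too close to call in 3; this pair is one of those counted.

For a further pair of this class, the gap in free energy is estimated as the gap in electronic energy, plus or minus 0.3 kcal/mol in eight cases of ten; a barrier by itself moves by 0.3 kcal/mol in the median, at least twice as far as a gap (0.1 kcal/mol); the 0.3 kcal/mol comes from the spread of the gaps' moves and says nothing of the error of the harmonic treatment.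

This pair's own move of the gap, 0.0 kcal/mol, lies within the 0.3 kcal/mol that covers eight cases of ten; the fluoro member has the lower barrier in electronic energy and in free energy alike: the order holds.

How often such an estimate holds was counted on some computed cases of the class; for further cases it may hold less often.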